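What forms and what breaks in each of these two? The first reaction is `C=C(O[C:5](C)=[O:1])[CH:4](C)[OH:15]>>C=C(O[CH:5](C)[OH:1])[C:4](C)=[O:15]` and the second reaction is `C[CH2:13][C@H:14]1C[N-:7][O:11][C:6]1=[NH2+]>>C[CH2:13][N:7]1C[CH:14]=[C:6](N)[O:11]1`.

Bond list for the first one. C5-H4 forms and O1-H15 forms; C4-H4 breaks and O15-H15 breaks. That makes two new bonds and two lost ones, all four ending at a hydrogen. H4 goes from C4 to C5 and H15 goes from O15 to O1. In the same step C4-O15 rises to a double bond and C5-O1 drops to a single bond. Now the list for the other one. C13-N7 forms and C13-C14 breaks, one of each. C6-C14 rises to a double bond and the bond from C6 to the exocyclic nitrogen drops to a single bond. None of those bonds ends at a hydrogen.

Now the molecules, atom by atom, starting with the first reaction. Its reactant has no ring. The core is a terminal alkene: a methylene end double-bonded to a central carbon, and that central carbon carries an ester oxygen and C4. Through the ester oxygen it is tied to C5, the acetyl carbon, which bears a methyl group and the carbonyl oxygen O1. The molecule is an acetate ester of an enol with a free alcohol on the neighbouring carbon. C4 is that alcohol carbon: it bears a methyl group, H4 and O15, and O15 bears H15. From C4 to C5 the chain runs over two atoms, the central alkene carbon and the ester oxygen. H4 and H15 both leave the alcohol end and both arrive at the ester end. At the transition state the reacting atoms form a ring of six atoms: C4, H4, C5, O1, H15 and O15. The methylene end, the central alkene carbon, the ester oxygen and both methyl groups sit in none of the changing bonds.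

What stands at the end that was absent at the start? C4 is now a ketone carbon, with O15 as its carbonyl oxygen and its methyl group still in place. C5 is now a saturated carbon bearing the former H4, a methyl group, the ester oxygen and O1, and O1 carries the former H15. With a hydroxyl group and an ether oxygen on one carbon, C5 is a hemiacetal centre. Put shortly, the alcohol carbon has become a carbonyl carbon and the carbonyl carbon has become an alcohol carbon. The product still holds one carbonyl group and one hydroxyl group, each at the end opposite to where it started.

Then the second reaction. Its reactant is a five-membered ring, and a five-membered ring stands at the product end too. Going round it: C14, a ring methylene carbon, N7, O11, C6, and back to C14. C14 bears one hydrogen and the ethyl group, whose methylene carbon is C13, and C14 is drawn as a stereocentre. N7 has a formal negative charge, carries no hydrogen and has just two neighbours, the ring methylene carbon and O11. C6 carries a nitrogen with two hydrogens, drawn double-bonded to C6 and with a formal positive charge. From C14 to N7 the ring path through the methylene carbon runs over one atom; the other way passes C6 and O11. In the product N7 bears the ethyl group and has no formal charge. C14 keeps its hydrogen, carries no ethyl group and is drawn without a stereocentre. C6 now bears an uncharged amino group and shares the new ring double bond with C14. Every hydrogen stays on the atom it started on; the ethyl group moves whole.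

Side by side, then. Both reactions take one molecule to one molecule with the atoms rearranged inside it. Both products hold an alkene, though in the first reaction the alkene is already in the reactant and in the second reaction it is new. The first reaction has no ring at either end and no formal charges; the second reaction keeps its ring and starts with two formal charges. The first reaction moves two hydrogen atoms, the second reaction one ethyl group. Counting bonds to hydrogen off the two reactants gives ten in each.

Reading the drawings against each other, one or more of the bonds that form or break in the first reaction end at a hydrogen atom, in the second reaction none does; both start from one molecule and end as one; the two are paired because their electronic barriers lie within 5.0 kcal/mol, their heavy atoms within three, they share no molecule and are not of one class.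

The left end of each drawing holds a single molecule: the enol ester with its free hydroxyl group in one, the five-membered ring with its two formal charges in the other. Each barrier is counted from the minimum at the reactant end of the path; all stand at ωB97M-V/def2-TZVP on geometries from B3LYP-D3(BJ)/def2-SVP in the gas phase. Temperature 298.15 K; zero-point and thermal terms from a frequency calculation at B3LYP-D3(BJ)/def2-SVP. From electronic energy to free energy, the first reaction's barrier in kcal/mol reads 50.8 (electronic energy), 46.4 (zero-point energy added), 45.7 (enthalpy), 48.0 (free energy, harmonic, 1 atm), 47.3 (free energy, low modes after Grimme, 1 M). The second reaction's barrier in kcal/mol: electronic energy 49.6; with zero-point energy 48.3; enthalpy 47.8; free energy (harmonic, 1 atm) 49.0; free energy (low modes after Grimme, 1 M) 48.8.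

Back at the drawings, both reactions are isomerisations: every atom of the reactant reappears in the product, in a new arrangement. A move of the standard state from 1 atm to 1 M changes neither free-energy barrier: one species goes in and one saddle point comes out in each reaction. What is left of the last step once the standard state is set aside, about -0.6 in the first reaction and about -0.1 kcal/mol in the second, is the low modes' treatment after Grimme.

The first reaction's barrier is the higher by 1.2 kcal/mol in electronic energy and the lower by 1.5 kcal/mol in free energy (low modes after Grimme, 1 M): the two have changed places. Zero-point energy changes the first reaction's barrier less the second's by -3.1, the step to enthalpy by -0.2, the step to free energy by +1.1 and the last step by -0.5 kcal/mol: -2.7 kcal/mol in all, from +1.2 kcal/mol in electronic energy to -1.5 kcal/mol in free energy (low modes after Grimme, 1 M); a plus raises the first reaction's barrier against the second's. The largest of the four parts is that of zero-point energy; that step leads in 74 of every 100 pairs of this kind (a hydrogen at the changing bonds in one reaction alone; both from one molecule to one) drawn as this one is, computed alike, in which one step leads at all; the parts of zero-point energy and of the step to free energy have opposite signs. With zero-point energy the first reaction's barrier changes by -4.4 and the second reaction's by -1.3 kcal/mol: the lower step, by 3.1 kcal/mol, is the first reaction's.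

C4-H4 sits at the alcohol carbon of the reactant, the carbon that also carries a methyl group and O15 and is bonded to the alkene carbon bearing the ester oxygen. In the calculation, above 2,500 cm-1 the first reaction has ten modes in the reactant and eight at the saddle point, the second ten and ten; in both the first count equals the number of bonds to hydrogen atoms; the first reaction has two such modes fewer at its saddle point and two bonds to hydrogen that break, C4-H4 and O15-H15; the second reaction has none fewer and none that breaks.

Both products as drawn carry ten bonds to hydrogen again, the same count as their reactants. Splitting the stretches from everything else, of the two zero-point steps the modes above 2,500 cm-1 give -9.6 in the first reaction and +0.5 kcal/mol in the second, 10.1 kcal/mol apart, the lower in the first reaction; all other modes together give +5.2 in the first and -1.8 kcal/mol in the second.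

For my pair as drawn, with moving hydrogens on one side and a moving ethyl group on the other, the zero-point step is the lower where a hydrogen is among the atoms whose bonds form or break, as in 79 of 100 pairs of this kind; here every pair of the kind is counted, whichever step leads, and only the two zero-point steps are compared. The modes above 2,500 cm-1 are the stretches of the bonds to hydrogen; in the first reaction the two bonds to hydrogen that break have no such stretch at the saddle point, and these stretches' zero-point energy comes off the barrier; the modes above 2,500 cm-1 put 10.1 kcal/mol between the two zero-point steps, and all other modes together take back 7.0 kcal/mol of it.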